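On seeing the structures, the forecaster thought of a four-membered ring closing between a carbon-oxygen double bond and a carbon-carbon double bond. The reaction as drawn is `O[C:4](O)=[O:3].C/[CH:5]=[CH:2]\N>>C[CH:5]1[C:4](O)(O)[O:3][CH:2]1N`. Two new bonds are needed: C5-C4 forms and C2-O3 forms, and the four labelled atoms make up the ring of the product `C[CH:5]1[CH:2](N)[O:3][C:4]1(O)O`. To name the two molecules: partner A is `C/[CH:5]=[CH:2]\N`, which bears C2 and C5, and partner B is `[O:3]=[C:4](O)O`, which bears O3 and C4.

Which end of each molecule would react? The forecaster reasoned that the amino group on C2 would push electron density onto C5. It reasoned that C4 should be the carbon open to attack. The forecaster expected C5 to attack C4 as the opening event, and it expected positive character to build at C2 and negative character on O3. The closure of O3 onto C2 was expected to come afterwards.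

What should this mean for the lengths at the transition state? The forecaster expected the carbon-carbon contact to have the length of an ordinary forming bond. The carbon-oxygen contact was expected to be the longer of the two.

How high should the climb be? The forecaster argued that the two hydroxyl groups on C4 would blunt the reactivity of that carbon. It reasoned that the carbonyl carbon would have to give up its flat shape and its double bond to enter a small ring. The forecaster thought that the charge separation would find no solvent to support it. A barrier above that of an ordinary addition to a carbonyl group was therefore expected.

Where on the path should the transition state lie? The forecaster reasoned that the reaction would gain next to nothing overall, so it expected the transition state to sit midway.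

Now the geometry of the calculation. The saddle point shows C5-C4 at 1.66 Å and C2-O3 at 2.40 Å at the transition state. For the finished ring, the calculation gives C5-C4 measuring 1.55 Å at the product end of the path and C2-O3 measuring 1.47 Å.

How far have the two bonds come? One convention is needed here: the charges are IAO charges and the bond orders are of Wiberg's kind, in the IAO basis, at B3LYP-D3(BJ)/def2-SVP. By this count, the bond order of C5-C4 at the transition state, 0.71, is larger than that of C2-O3, 0.12. In terms of progress, C5-C4 stands at 77% of its change in bond order at the transition state, while C2-O3 stands at 13% of its change in bond order. Over both bonds, the two forming bonds have made 45% of their change in bond order on average. On the course of the path, the path runs in one stage, and along the path C2-O3 lags behind C5-C4.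

Where does the charge go? According to the calculation, partner A has given up 0.60 e of charge at the transition state. At the ends of the unclosed contact the calculation finds C2 with a charge of 0.18 e at the transition state and O3 with a charge of -0.72 e. On the orbital side, the gap from the HOMO of partner B to the LUMO of partner A at B3LYP-D3(BJ)/def2-SVP, 9.4 eV, is larger than the gap from the HOMO of partner A to the LUMO of partner B at B3LYP-D3(BJ)/def2-SVP, 6.2 eV.

What does the climb cost? The convention comes in at this point: barriers are counted from the complex of the two partners; unless something else is named they are given in electronic energy, in the gas phase, at M06-2X/def2-TZVP//B3LYP-D3(BJ)/def2-SVP. The calculation gives a 47.3 kcal/mol barrier in electronic energy above the complex of the two partners at M06-2X/def2-TZVP//B3LYP-D3(BJ)/def2-SVP in the gas phase. For the whole step it gives a reaction energy of 19.0 kcal/mol in electronic energy between the minima at the two ends of the path at M06-2X/def2-TZVP//B3LYP-D3(BJ)/def2-SVP in the gas phase. At this level and between these minima, the step comes out further uphill than the forecaster's guess of next to no overall gain. As for the cost of bending the two molecules into shape, the electronic distortion energy of partner A at B3LYP-D3(BJ)/def2-SVP in the gas phase, 18.1 kcal/mol, is smaller than that of partner B, 54.2 kcal/mol. Against this cost the calculation sets an electronic interaction energy of -37.3 kcal/mol between the two distorted partners at the transition state at B3LYP-D3(BJ)/def2-SVP in the gas phase.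

The guesses can now be taken one at a time. On the carbon-carbon contact: the blind forecast of 2.05 Å for C5-C4 at the transition state came out 0.39 Å too long. On the carbon-oxygen contact: the forecast of 2.35 Å for C2-O3 came out 0.05 Å too short, which counts as a hit. On the height of the climb: the blind forecast of 32.0 kcal/mol for the barrier in electronic energy above the complex of the two partners at M06-2X/def2-TZVP//B3LYP-D3(BJ)/def2-SVP in the gas phase came out 15.3 kcal/mol too low. On the place of the saddle point along the path: the blind forecast that the transition state would be central holds: this is a central transition state.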